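`C[N:8]1[C:5](=[O:9])[C:6](=O)[C:3](Cl)=[C:2]1c1ccccc1Cl>>C/[N:8]=[C:2](\c1ccccc1Cl)[C:3](Cl)=[C:6]=O.[C-:5]#[O+:9]`

`C[N:8]1[C:5](=[O:9])[C:6](=O)[C:3](Cl)=[C:2]1c1c(F)c(F)c(F)c(F)c1F>>C/[N:8]=[C:2](\c1c(F)c(F)c(F)c(F)c1F)[C:3](Cl)=[C:6]=O.[C-:5]#[O+:9]`

The two reactions drawn here belong to one class: read from left to right, each is a loss of carbon monoxide from a pyrrole-2,3-dione to an imidoylketene.

Same in both, the 2-chlorophenyl member and the pentafluorophenyl member: the ring and every atom that reacts. Each reactant is a five-membered ring of one nitrogen and four carbons. Going round it: N8 carries a methyl group and is bonded to C5 and C2. C5 is a carbonyl carbon, with O9 as its oxygen. C6, next to it, is a carbonyl carbon too. C3 carries a chlorine. C2 is double-bonded to C3 and closes the ring back to N8.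

Two bonds break, N8-C5 and C5-C6, and no new link between atoms forms. These two breaks cut C5 and O9 out of the ring as carbon monoxide, with C5-O9 as its triple bond. The rest opens into a chain. N8-C2 rises to a double bond, giving the imine end. C3-C2 drops to a single bond. C6-C3 rises to a double bond, giving the ketene end, with the chlorine still on C3. The products of each member are an open-chain imidoylketene and carbon monoxide.

The one change is the aryl group on C2. In the 2-chlorophenyl member, that phenyl ring has one chlorine, on the carbon next to the point of attachment. In the pentafluorophenyl member, fluorine occupies all five free ring positions. This group is bonded directly to C2, an atom in neither of the two breaking bonds, and the neighbouring N8 is in one of them.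

Both members' barriers are counted from the reactant at its lowest located minimum; both levels use one set of geometries, optimised at B3LYP-D3(BJ)/def2-SVP; every barrier below is an electronic energy in the gas phase; a gap is called only where it is larger than 1.0 kcal/mol.

For the 2-chlorophenyl member the barrier at B3LYP-D3(BJ)/def2-SVP is 49.6 kcal/mol, for the pentafluorophenyl member it is 48.2 kcal/mol; between the two lies a gap of 1.4 kcal/mol, the pentafluorophenyl member being the lower.

The 2-chlorophenyl member's barrier stands at 44.8 kcal/mol and the pentafluorophenyl member's at 43.1 kcal/mol at B3LYP-D3(BJ)/def2-TZVP: the pentafluorophenyl member has the lower barrier, by 1.7 kcal/mol.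

With the change of level the 2-chlorophenyl member's barrier moves by -4.8 kcal/mol and the pentafluorophenyl member's by -5.1 kcal/mol; the gap, the pentafluorophenyl member's barrier less the 2-chlorophenyl member's, goes from -1.4 kcal/mol to -1.7 kcal/mol: a move of 0.3 kcal/mol.

For the 202 pairs counted in this class, which 139 reactions make up, the median size of a barrier's move is 5.1 kcal/mol, that of a gap's move 0.3 kcal/mol; 0.5 kcal/mol or less is the move of eight gaps in ten; among the 139 pairs with a called gap at B3LYP-D3(BJ)/def2-SVP the order is the same at B3LYP-D3(BJ)/def2-TZVP for 126, the other way round for none and too close to call for 13; the count takes in this pair too.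

As for a further pair of this class, the gap at B3LYP-D3(BJ)/def2-SVP carries over to B3LYP-D3(BJ)/def2-TZVP as it is, within 0.5 kcal/mol in eight cases of ten; a barrier by itself moves by 5.1 kcal/mol in the median, at least twice as far as a gap (0.3 kcal/mol); the 0.5 kcal/mol comes from the spread of the gaps' moves and says nothing of the error of either level.

This pair's own move of the gap, 0.3 kcal/mol, lies within the 0.5 kcal/mol that covers eight cases of ten; and the order stands: the lower barrier is the pentafluorophenyl member's at B3LYP-D3(BJ)/def2-SVP and at B3LYP-D3(BJ)/def2-TZVP.

How often such an estimate holds was counted on some computed cases of the class; for further cases it may hold less often.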